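What the forecaster could see was the pair of drawn structures, `C1=CC(c2ccncc2)C=C1` on the one side and `C1=CCC(c2ccncc2)=C1` on the other, the list of bonds that change, and the conditions of the calculation. What it could not see was any number: no energy, no distance, no bond order. The case is therefore a clean test of how a reading of the drawing alone compares with the computed surface.

The drawing itself is quickly told. In the labelled form, `c1cc([C@@H:5]2[CH:7]=[CH:2][CH:3]=[CH:8]2)ccn1`, a five-membered carbocycle carries a pyridyl group and the hydrogen H5 on its one saturated carbon, C5. H5-C5 breaks and H5-C8 forms, C8 being a ring neighbour of C5. Around the ring, C5-C7 rises to a double bond and C7-C2 drops to a single bond. Likewise C2-C3 rises to a double bond and C3-C8 drops to a single bond. In the product the pyridyl group therefore stands on a carbon of a double bond.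

The forecaster reasoned that the ring would keep the migrating hydrogen close to both termini, so that a bridged arrangement between them should be easy to reach. It reasoned that the pyridyl group is cut off from the diene in the reactant and would conjugate with it in the product, so that the product should be the more stable side. The forecaster thought that the same group would also stabilise the delocalised character developing on C5 at the bridge. Both effects were expected to bring the barrier somewhat below that of the unsubstituted ring. For the geometry, the forecaster expected the breaking bond to be the shorter of the two bridging contacts, and it expected both to lie near the values of a symmetric hydrogen bridge. The transition state as a whole was guessed to be central.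

The geometry comes first. At the optimised saddle point the new contact is found as H5-C8 at 1.34 Å at the transition state, and the forecast of 1.47 Å for H5-C8 was 0.13 Å too long, which counts as a hit. The bond that is given up starts as H5-C5 at 1.11 Å at the reactant end of the path. The saddle point has H5-C5 at 1.29 Å at the transition state; on this distance, the forecast of 1.41 Å for H5-C5 was 0.12 Å too long, which counts as a hit.

How far the electronic reorganisation has come is a separate question from the distances, and it needs a definition: the bond orders are of Wiberg's kind, in the IAO basis and the charges are IAO charges, at B3LYP-D3(BJ)/def2-SVP. By that measure the hydrogen is bound with a bond order of 0.40 for H5-C8 at the transition state and a bond order of 0.46 for H5-C5. In the carbon frame the calculation finds a bond order of 1.29 for C5-C7 and a bond order of 1.50 for C7-C2, alongside a bond order of 1.41 for C2-C3 and a bond order of 1.41 for C3-C8. Expressed as progress, the two forming and breaking bonds have made 46% of their change in bond order on average. The blind forecast that the transition state would be central holds: the saddle point is central.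

There remains the height of the saddle point. For the energies a convention is fixed once: barriers are counted from the reactant at its lowest located minimum; unless something else is named they are given in electronic energy with zero-point energy, in the gas phase, at ωB97M-V/def2-TZVP//B3LYP-D3(BJ)/def2-SVP. The choice of functional can be checked on fixed geometries: keeping the structures of the saddle point and of the minima on both sides as B3LYP-D3(BJ)/def2-SVP gave them, the barrier in electronic energy with zero-point energy above the reactant at its lowest located minimum in the gas phase is 20.7 kcal/mol at B3LYP-D3(BJ)/def2-SVP, 20.2 kcal/mol at M06-2X/def2-TZVP, 22.3 kcal/mol at ωB97X-D/6-311+G(d,p), 21.6 kcal/mol at ωB97X-D/def2-TZVP and 21.8 kcal/mol at ωB97M-V/def2-TZVP. As to the height, the blind forecast of 24.5 kcal/mol for the barrier in electronic energy with zero-point energy above the reactant at its lowest located minimum at ωB97M-V/def2-TZVP//B3LYP-D3(BJ)/def2-SVP in the gas phase was 2.7 kcal/mol too high.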